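`FC(F)(F)/[CH:9]=[CH:6]/[CH:8]=[CH2:3].Clc1ccccc1[CH:5]=[O:4]`

The question is how high the barrier of this step lies and what that figure means.

On the diene the trifluoromethyl group sits on C9, while the other end, C3, is a bare methylene end. On the aldehyde, C5 carries the aryl ring with its ortho chlorine and is double-bonded to O4. The step as drawn is `FC(F)(F)/[CH:9]=[CH:6]/[CH:8]=[CH2:3].Clc1ccccc1[CH:5]=[O:4]>>FC(F)(F)[C@@H:9]1[CH:6]=[CH:8][CH2:3][C@H:5](c2ccccc2Cl)[O:4]1`. The new bonds are C3-C5 and C9-O4. C3-C8 drops to a single bond, C6-C9 drops to a single bond, C5-O4 drops to a single bond, and C8-C6 rises to a double bond. The product carries a six-membered ring. The transition state is endo. The step drawn here, read from left to right, is a hetero-Diels-Alder reaction of a diene with a heterodienophile.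

The forecaster reasoned that the trifluoromethyl group on C9 would pull electron density out of the diene and leave a weak nucleophile. The forecaster judged that the aldehyde would be only a modest electrophile. The forecaster concluded that the barrier should exceed that of an all-carbon pair of partners. It expected the trade of pi bonds for sigma bonds to run downhill. The forecaster thought the strong carbonyl pi bond would trim that gain.

Now the count itself. For the conventions, unless the sentence names something else, read every energy as electronic energy at ωB97M-V/def2-TZVP on geometries from B3LYP-D3(BJ)/def2-SVP in the gas phase and every barrier as measured from the separated molecules. The calculation finds a 24.2 kcal/mol barrier at ωB97M-V/def2-TZVP//B3LYP-D3(BJ)/def2-SVP in the gas phase, in electronic energy, above the separated molecules. The blind forecast of 30.0 kcal/mol for the barrier in electronic energy above the separated molecules at ωB97M-V/def2-TZVP//B3LYP-D3(BJ)/def2-SVP in the gas phase came out 5.8 kcal/mol too high.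

The same saddle point can be quoted in other kinds of energy. Adding zero-point energy brings a 26.0 kcal/mol barrier at ωB97M-V/def2-TZVP//B3LYP-D3(BJ)/def2-SVP in the gas phase, in electronic energy with zero-point energy, above the separated molecules. Enthalpy gives a 25.1 kcal/mol barrier at ωB97M-V/def2-TZVP//B3LYP-D3(BJ)/def2-SVP in the gas phase, in enthalpy, above the separated molecules. Free energy gives a 40.3 kcal/mol barrier at ωB97M-V/def2-TZVP//B3LYP-D3(BJ)/def2-SVP in the gas phase, in free energy (harmonic, 1 atm), above the separated molecules. The treatment of the low modes after Grimme leads to a 41.3 kcal/mol barrier at ωB97M-V/def2-TZVP//B3LYP-D3(BJ)/def2-SVP in the gas phase, in free energy (low modes after Grimme, 1 atm), above the separated molecules.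

The standard state of a free energy for a dissolved species is that species at unit molar concentration. With that standard state the harmonic treatment gives a 38.4 kcal/mol barrier at ωB97M-V/def2-TZVP//B3LYP-D3(BJ)/def2-SVP in the gas phase, in free energy (harmonic, 1 M), above the separated molecules. The low-mode treatment then gives a 39.4 kcal/mol barrier at ωB97M-V/def2-TZVP//B3LYP-D3(BJ)/def2-SVP in the gas phase, in free energy (low modes after Grimme, 1 M), above the separated molecules.

The count can also start from the complex that the two partners form. From that zero the calculation has a 28.0 kcal/mol barrier at ωB97M-V/def2-TZVP//B3LYP-D3(BJ)/def2-SVP in the gas phase, in electronic energy, above the complex of the two partners. The same zero in free energy gives a 33.3 kcal/mol barrier at ωB97M-V/def2-TZVP//B3LYP-D3(BJ)/def2-SVP in the gas phase, in free energy (harmonic, 1 atm), above the complex of the two partners.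

What remains is where the step leads. The path ends with a -18.3 kcal/mol reaction energy at ωB97M-V/def2-TZVP//B3LYP-D3(BJ)/def2-SVP in the gas phase, in electronic energy, between the minima at the two ends of the path. The calculation also holds a -14.5 kcal/mol reaction energy at B3LYP-D3(BJ)/def2-SVP in the gas phase, in electronic energy, between the minima at the two ends of the path. The overall balance is a -26.9 kcal/mol reaction energy at ωB97M-V/def2-TZVP//B3LYP-D3(BJ)/def2-SVP in the gas phase, in electronic energy, between the separate, relaxed molecules of the two sides. The blind forecast of -14.0 kcal/mol for the reaction energy in electronic energy between the separate, relaxed molecules of the two sides at ωB97M-V/def2-TZVP//B3LYP-D3(BJ)/def2-SVP in the gas phase came out 12.9 kcal/mol too high.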